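Exam question: for the step `C[CH:2]=[N+:5]=[N-:7].C[C:9](Oc1ccccc1)=[CH2:3]>>C[C@H:2]1[N:5]=[N:7][C@@:9](C)(Oc2ccccc2)[CH2:3]1`, trace the path from the reactant end to the product end, and state how high the barrier stands and where the transition state lies.

Answer: the ring in which the bonds change has five atoms, C2, N5, N7, C9 and C3. Three of them belong to the diazo compound `C[CH:2]=[N+:5]=[N-:7]`: C2, which carries a methyl group and one hydrogen, N5 in the middle of the chain, and the terminal N7. The other two belong to `[CH2:3]=[C:9](C)Oc1ccccc1`: C3 is the methylene end of the double bond, and C9 is its other carbon, which bears a methyl group and the phenoxy group. As drawn, from left to right, this step is a 1,3-dipolar cycloaddition of a diazo compound to an alkene.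

Two bonds form, C2-C3 and N7-C9, and these two close the ring. C2-N5 drops to a single bond, and so does C3-C9. The product is drawn as `C[C@@H:2]1[CH2:3][C@:9](C)(Oc2ccccc2)[N:7]=[N:5]1`. In that drawing N5 and N7 are joined by a double bond and stand between C2 and C9, while C3 links C2 and C9 on the other side of the ring. C2 keeps its methyl group and its hydrogen, and C9 keeps its methyl group and the phenoxy group. What the drawings leave open is the height of the barrier and the place of the transition state on the path.

The setting, unless another is named: electronic energy, B3LYP-D3(BJ)/def2-SVP, the gas phase, with a barrier measured from the complex of the two partners. By bond order is meant the Wiberg bond order in the IAO basis.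

The pairs to watch along the path are C2 with C3 and N7 with C9, the atoms of the two new bonds. Once 2% of the stretch of the path in which the bonds change lies behind, the electronic energy at B3LYP-D3(BJ)/def2-SVP in the gas phase has come to 10.7 kcal/mol above the complex of the two partners; C2-C3 measures 2.66 Å (bond order 0.06), N7-C9 measures 2.63 Å (0.05).

How high is the barrier? The calculation arrives at a barrier that comes to 19.6 kcal/mol in electronic energy above the complex of the two partners at B3LYP-D3(BJ)/def2-SVP in the gas phase. Beside it stands a barrier that comes to 20.6 kcal/mol in electronic energy above the complex of the two partners at ωB97M-V/def2-TZVP//B3LYP-D3(BJ)/def2-SVP in the gas phase.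

Where does the transition state lie? 37% of the stretch of the path in which the bonds change lies before the transition state.

How far have the two forming bonds come at that point? The two forming bonds have made 32% of their change in bond order at the transition state, on average: by that measure (under 40% early, over 60% late) it is early; where it lies on the way, in per cent of the stretch, is another measure. Along the path the bonds change in one stage.

Turn again to C2-C3 and N7-C9. Once 96% of the stretch of the path in which the bonds change lies behind, the electronic energy at B3LYP-D3(BJ)/def2-SVP in the gas phase has come to 17.9 kcal/mol below the complex of the two partners; C2-C3 measures 1.57 Å (bond order 0.97), N7-C9 measures 1.70 Å (0.82). The point at 96% of that stretch is not the path's end: its energy stands 8.2 kcal/mol above the minimum at the product end of the path. For the whole step the computed profile has a reaction energy of -26.1 kcal/mol in electronic energy between the minima at the two ends of the path at B3LYP-D3(BJ)/def2-SVP in the gas phase. B3LYP-D3(BJ)/def2-SVP puts this step's reaction energy too high: on the same geometries ωB97M-V/def2-TZVP gives -35.2 kcal/mol.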